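`FC(F)[CH2:9][OH:4].FC(F)[C:2](c1cccc(Cl)c1)=[O:3]`

Notes to self, reacting atoms first. C9 carries a difluoromethyl group, two hydrogens (H9 is one of them) and O4, and O4 carries H4. C2 is a carbonyl carbon, double-bonded to O3, with a difluoromethyl group and a chlorophenyl ring on it, the chlorine meta to C2.

As drawn: `FC(F)[CH2:9][OH:4].FC(F)[C:2](c1cccc(Cl)c1)=[O:3]>>FC(F)[CH:9]=[O:4].FC(F)[C@H:2](c1cccc(Cl)c1)[OH:3]`.

H9 goes from C9 to C2, and H4 goes from O4 to O3. So C9-H9 and O4-H4 break, H9-C2 and H4-O3 form, C9-O4 rises to a double bond and C2-O3 drops to a single bond.

As drawn, from left to right, this step is an uncatalysed transfer of two hydrogens from an alcohol to a carbonyl group.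

The forecaster reasoned that no metal or acid was there to organise the exchange. It reasoned that C9-H9 would have to be largely broken while H9-C2 was only partly formed. It thought that the two oxygens would have to share H4 in that same moment. The forecaster reasoned that the difluoromethyl group beside C2 should help H9 arrive, and that the one beside C9 should make H9 less willing to leave. These two effects were expected to partly cancel.

For the energy of the whole step, the forecaster reasoned that a primary alcohol turning into an aldehyde had to be set against an aryl ketone turning into a secondary alcohol. It judged the new H9-C2 bond to be weaker than the C9-H9 bond lost. It thought the ketone carbonyl better stabilised than the aldehyde carbonyl formed. The step was expected to be mildly uphill.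

Now the numbers. The setting, unless another is named: electronic energy, ωB97M-V/def2-TZVP//B3LYP-D3(BJ)/def2-SVP, the gas phase, with a barrier measured from the separated molecules. The calculation gives a barrier of 33.5 kcal/mol in electronic energy above the separated molecules at ωB97M-V/def2-TZVP//B3LYP-D3(BJ)/def2-SVP in the gas phase. The blind forecast of 38.0 kcal/mol for the barrier in electronic energy above the separated molecules at ωB97M-V/def2-TZVP//B3LYP-D3(BJ)/def2-SVP in the gas phase came out 4.5 kcal/mol too high.

Where does the count start? Two partners can also begin as a complex, and from there the calculation has a barrier of 39.4 kcal/mol in electronic energy above the complex of the two partners at ωB97M-V/def2-TZVP//B3LYP-D3(BJ)/def2-SVP in the gas phase. Counted from the complex of the two partners the barrier in electronic energy at B3LYP-D3(BJ)/def2-SVP in the gas phase is 11.0 kcal/mol higher than counted from the separated molecules. The depth of the complex is no sharp number here: in a double-zeta basis close partners borrow each other's basis functions, and that lowers both the complex and the transition state by a few kcal/mol against the separated molecules.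

On to the method. Keeping the structures of the saddle point and of the minima on both sides as B3LYP-D3(BJ)/def2-SVP gave them, the barrier in electronic energy above the separated molecules in the gas phase is 23.0 kcal/mol at B3LYP-D3(BJ)/def2-SVP, 33.3 kcal/mol at B3LYP/6-31G(d), 26.7 kcal/mol at B3LYP-D3(BJ)/6-31G(d), 33.2 kcal/mol at M06-2X/def2-TZVP and 33.5 kcal/mol at ωB97M-V/def2-TZVP. Taking the shifts one at a time, in electronic energy in the gas phase, the change from B3LYP-D3(BJ)/def2-SVP to B3LYP/6-31G(d)//B3LYP-D3(BJ)/def2-SVP raises the barrier, counted from the separated molecules, by 10.3 kcal/mol. Next, in electronic energy in the gas phase, the change from B3LYP-D3(BJ)/def2-SVP to B3LYP-D3(BJ)/6-31G(d)//B3LYP-D3(BJ)/def2-SVP raises the barrier, counted from the separated molecules, by 3.7 kcal/mol. Then, in electronic energy in the gas phase, the change from B3LYP-D3(BJ)/def2-SVP to M06-2X/def2-TZVP//B3LYP-D3(BJ)/def2-SVP raises the barrier, counted from the separated molecules, by 10.2 kcal/mol.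

Last question: where does the step lead? The two sides differ by a reaction energy that comes to 5.8 kcal/mol in electronic energy between the separate, relaxed molecules of the two sides at ωB97M-V/def2-TZVP//B3LYP-D3(BJ)/def2-SVP in the gas phase. The blind forecast of 5.0 kcal/mol for the reaction energy in electronic energy between the separate, relaxed molecules of the two sides at ωB97M-V/def2-TZVP//B3LYP-D3(BJ)/def2-SVP in the gas phase came out 0.8 kcal/mol too low, which counts as a hit. The path ends on a reaction energy that comes to 9.2 kcal/mol in electronic energy between the minima at the two ends of the path at ωB97M-V/def2-TZVP//B3LYP-D3(BJ)/def2-SVP in the gas phase. The geometry's own method has a reaction energy that comes to 11.9 kcal/mol in electronic energy between the minima at the two ends of the path at B3LYP-D3(BJ)/def2-SVP in the gas phase.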